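Read this drawing with me, and start from the groups on the reacting atoms: `C1CCC([C@@H:6]2[CH:4]=[CH:7][O:1]2)C1>>C1CCC(/[CH:6]=[CH:4]\[CH:7]=[O:1])C1`. What sits on the ring at the left? A cyclopentyl group stands on C6, and C6 also carries one hydrogen and is joined to O1 and C4. The ring that holds these atoms has four members: O1, C6, C4 and C7. C4 and C7 are joined by a double bond, each of them carries one hydrogen, and C7 closes the ring to O1. You can see that C6 is the one saturated carbon of this ring, and that it is a stereocentre as drawn. What about the cyclopentyl ring? None of its bonds changes, and it stays on C6 from one side of the arrow to the other.

Now look at the right-hand side. What has become of the ring? It has opened: a chain runs from the cyclopentyl group through C6, C4 and C7 to O1, and that chain ends in an aldehyde group. Which bond has to go? O1-C6 breaks, and it is the one bond lost in this step. No bond forms between atoms that were apart in the reactant. The other three bonds change their order: O1-C7 rises to a double bond, C4-C6 rises to a double bond, and C7-C4 drops to a single bond. The product is drawn with a cis double bond, the cyclopentyl group and the aldehyde group on the same side of it. One molecule goes in, one molecule comes out, and all of the change is a reshuffling within the ring atoms.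

How high is the pass between this ring and this chain? Energies are electronic, at B3LYP-D3(BJ)/def2-SVP; the barrier is counted from the minimum at the reactant end of the path; each number in a solvent rests on single points at the gas-phase geometries and is set against the gas phase; 0.5 kcal/mol or less counts as about the same. For this ring opening, the calculation finds a barrier of 26.9 kcal/mol in the gas phase. The conductor-like model lowers the barrier by 1.7 kcal/mol in acetonitrile and lowers it by 0.9 kcal/mol in toluene. SMD lowers the barrier by 1.4 kcal/mol in acetonitrile and lowers it by 0.6 kcal/mol in toluene. Which of the two continuum models is used, the conductor-like one or SMD, moves the barrier by no more than 0.5 kcal/mol for either solvent. Charges are IAO charges. The labelled atoms are O1, C4, C6 and C7, the ring atoms of the reactant as drawn, and the bonds that change at them are O1-C6, which breaks, O1-C7 and C4-C6, which each rise to a double bond, and C7-C4, which drops to a single bond. Signs aside, the labelled atoms bear 0.22 e more charge at the transition state than at the reactant end of the path. Of every 100 steps computed alike whose labelled atoms bear over 0.10 e more charge, signs aside, at the transition state, acetonitrile in the conductor-like model lowers the barrier in 64, leaves it about the same in 21 and raises it in 15: this step is one of the 64 with the lower barrier; in SMD acetonitrile lowers this step's barrier.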